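How high is the barrier of this step, when one saddle point can be quoted as several numbers?

Look at the drawing: `CC[c:4]1o[cH:7][cH:1][cH:5]1.COC(OC)[CH:3]=[O:8]>>CC[C@:4]12O[C@H:7]([CH:1]=[CH:5]1)[O:8][C@@H:3]2C(OC)OC`. C4 carries the ethyl group and stands next to the ring oxygen, C7 stands on the other side of that oxygen and carries a hydrogen, C3 is the aldehyde carbon bearing the dimethoxymethyl group, and O8 is its carbonyl oxygen. Two bonds form, C4-C3 and C7-O8. C4-C5, C1-C7 and C3-O8 each drop to a single bond, and C5-C1 rises to a double bond.

The step drawn here, read from left to right, is a hetero-Diels-Alder reaction of a diene with a heterodienophile.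

The forecaster reasoned that the ring would have to give up its ring stabilization at the transition state. It expected a carbonyl group to be a reluctant partner for a neutral diene, and it thought the dimethoxymethyl group too weak to activate it. The forecaster concluded that the barrier should show both costs. For the overall energy, the forecaster reasoned that two pi bonds becoming two sigma bonds should release energy. It expected the lost ring stabilization and the tension of the bridged bicycle to take back much of that, and it guessed at a product lying below the separated molecules.

One convention comes before any number: unless the sentence names something else, read every energy as electronic energy at ωB97M-V/def2-TZVP on geometries from B3LYP-D3(BJ)/def2-SVP in the gas phase and every barrier as measured from the separated molecules. The calculation gives a barrier of 19.9 kcal/mol above the separated molecules, in electronic energy at ωB97M-V/def2-TZVP//B3LYP-D3(BJ)/def2-SVP in the gas phase. On this climb, the blind forecast of 27.0 kcal/mol for the barrier in electronic energy above the separated molecules at ωB97M-V/def2-TZVP//B3LYP-D3(BJ)/def2-SVP in the gas phase turned out 7.1 kcal/mol too high.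

Now change the kind of energy, one term at a time. Zero-point energy comes in with a barrier of 21.7 kcal/mol above the separated molecules, in electronic energy with zero-point energy at ωB97M-V/def2-TZVP//B3LYP-D3(BJ)/def2-SVP in the gas phase. Enthalpy brings a barrier of 20.8 kcal/mol above the separated molecules, in enthalpy at ωB97M-V/def2-TZVP//B3LYP-D3(BJ)/def2-SVP in the gas phase. The step to free energy brings a barrier of 35.7 kcal/mol above the separated molecules, in free energy (harmonic, 1 atm) at ωB97M-V/def2-TZVP//B3LYP-D3(BJ)/def2-SVP in the gas phase. The treatment of the low modes brings a barrier of 36.2 kcal/mol above the separated molecules, in free energy (low modes after Grimme, 1 atm) at ωB97M-V/def2-TZVP//B3LYP-D3(BJ)/def2-SVP in the gas phase.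

The standard state of a free energy for a dissolved species is the reference concentration at which that species is counted, a fixed molarity in place of a fixed gas pressure. The harmonic treatment then brings a barrier of 33.9 kcal/mol above the separated molecules, in free energy (harmonic, 1 M) at ωB97M-V/def2-TZVP//B3LYP-D3(BJ)/def2-SVP in the gas phase.

Now keep the geometries and change the method. Keeping the structures of the saddle point and of the minima on both sides as B3LYP-D3(BJ)/def2-SVP gave them, the barrier in electronic energy above the separated molecules in the gas phase is 18.2 kcal/mol at B3LYP-D3(BJ)/def2-SVP, 25.8 kcal/mol at B3LYP/6-31G(d), 21.2 kcal/mol at ωB97X-D/6-311+G(d,p), 22.9 kcal/mol at ωB97X-D/def2-TZVP and 19.9 kcal/mol at ωB97M-V/def2-TZVP. Taken singly, in electronic energy in the gas phase, the change from B3LYP-D3(BJ)/def2-SVP to B3LYP/6-31G(d)//B3LYP-D3(BJ)/def2-SVP raises the barrier, counted from the separated molecules, by 7.6 kcal/mol.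

At B3LYP-D3(BJ)/def2-SVP, in electronic energy, the SMD (solvation model based on density) continuum model of acetonitrile in place of the gas phase moves the barrier, counted from the separated molecules, by 0.2 kcal/mol: the two values count as about the same.

And where does the step lead? The product stands at a reaction energy that comes to -3.1 kcal/mol between the separate, relaxed molecules of the two sides, in electronic energy at ωB97M-V/def2-TZVP//B3LYP-D3(BJ)/def2-SVP in the gas phase. The blind forecast of -6.0 kcal/mol for the reaction energy in electronic energy between the separate, relaxed molecules of the two sides at ωB97M-V/def2-TZVP//B3LYP-D3(BJ)/def2-SVP in the gas phase turned out 2.9 kcal/mol too low. The path has a reaction energy that comes to 3.4 kcal/mol between the minima at the two ends of the path, in electronic energy at ωB97M-V/def2-TZVP//B3LYP-D3(BJ)/def2-SVP in the gas phase.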